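Question: describe the fragmentation of `[H]/[N:8]=[CH:3]/[O:2][CH:5]=[O:4]` into `[C-]#[O+]` and `NC=O` from its structures, and state what each level of theory gives for its barrier.

At the saddle point the reacting atoms form a ring of five atoms: N8, C3, O2, C5 and H5. With labels the reactant is `[H]/[N:8]=[CH:3]/[O:2][CH:5]=[O:4]`. Its chain runs from the imine nitrogen N8 through C3 and the bridging oxygen O2 to the formyl carbon C5, which carries H5 and the carbonyl oxygen O4. The hydrogen H5 closes the ring between C5 and N8.

Three bonds change as drawn. N8-H5 forms. C5-H5 breaks. O2-C5 breaks. C5 then keeps O4 as its only neighbour, so these two atoms leave as `[O+:4]#[C-:5]`. The remaining atoms make up `[NH2:8][CH:3]=[O:2]`, in which N8 bears two hydrogens. In the drawn structures N8-C3 drops to a single bond, C3-O2 rises to a double bond, and C5-O4 rises to a triple bond.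

The saddle point and the minima on both sides of it were optimised at B3LYP-D3(BJ)/def2-SVP; every other level is a single point on those geometries. How high is the barrier at the level of the geometries? What do the other two levels give for it, and which way does each shift go? What does each level give for the reaction energy?

As to convention, unless something else is named, an energy here is an electronic energy at B3LYP-D3(BJ)/def2-SVP in the gas phase, and a barrier is counted from the minimum at the reactant end of the path. For the climb to the five-membered ring the calculation gives a barrier in electronic energy above the minimum at the reactant end of the path at B3LYP-D3(BJ)/def2-SVP in the gas phase that comes to 29.7 kcal/mol. Across the whole step it gives a -8.4 kcal/mol reaction energy in electronic energy between the minima at the two ends of the path at B3LYP-D3(BJ)/def2-SVP in the gas phase.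

Next comes the first of the two single-point levels, for which the calculation gives a barrier in electronic energy above the minimum at the reactant end of the path at M06-2X/def2-TZVP//B3LYP-D3(BJ)/def2-SVP in the gas phase that comes to 33.1 kcal/mol. Against the level of the geometries, in electronic energy in the gas phase, the change from B3LYP-D3(BJ)/def2-SVP to M06-2X/def2-TZVP//B3LYP-D3(BJ)/def2-SVP raises the barrier, counted from the minimum at the reactant end of the path, by 3.4 kcal/mol. For the step from end to end the calculation gives a -10.8 kcal/mol reaction energy in electronic energy between the minima at the two ends of the path at M06-2X/def2-TZVP//B3LYP-D3(BJ)/def2-SVP in the gas phase.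

With the remaining level the calculation gives a barrier in electronic energy above the minimum at the reactant end of the path at ωB97M-V/def2-TZVP//B3LYP-D3(BJ)/def2-SVP in the gas phase that comes to 30.7 kcal/mol. For the whole step it gives a -13.1 kcal/mol reaction energy in electronic energy between the minima at the two ends of the path at ωB97M-V/def2-TZVP//B3LYP-D3(BJ)/def2-SVP in the gas phase. As for the shift, in electronic energy in the gas phase, the change from B3LYP-D3(BJ)/def2-SVP to ωB97M-V/def2-TZVP//B3LYP-D3(BJ)/def2-SVP raises the barrier, counted from the minimum at the reactant end of the path, by 1.1 kcal/mol.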